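Notes on this one, straight from the drawing: `COc1ccccc1[SiH2:9][C:7](C)=[O:6]>>COc1ccccc1[SiH2:9][O:6][C:7]C`. Si9 carries two hydrogens and an aryl ring, and that ring has a methoxy group on the carbon ortho to the one bonded to silicon. The fourth neighbour of Si9 is C7, the carbonyl carbon of an acetyl group. C7 is joined to Si9, to a methyl group and, by a double bond, to O6. O6 is terminal and bonded to C7 alone, and the drawing gives no atom a formal charge. The reactant is an acylsilane, with silicon sitting directly on the carbonyl carbon, and Si9 and O6 are both neighbours of C7. Silicon moves from carbon to oxygen: Si9-C7 breaks and Si9-O6 forms. C7-O6 drops to a single bond. What is new in the product is the silicon-oxygen link. Si9 now bears O6 where it bore C7, and O6 is bonded to both Si9 and C7. C7 ends up with two bonds, one to O6 and one to its methyl group, which makes it a carbene carbon.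

As drawn, this reaction is a 1,2-shift of silicon from carbon to oxygen in an acylsilane; a card (a summary in numbers, counted over reactions of one class) of that class is counted over 48 such reactions that we have computed ourselves; they all start from an acylsilane with three hydrogens or three methyl groups on silicon, or an acetylsilane with two hydrogens and a carbon group on silicon. The level is ωB97M-V/def2-TZVP//B3LYP-D3(BJ)/def2-SVP in the gas phase, the energies are electronic, and a barrier counts from the minimum at the reactant end of the path. 29.3 kcal/mol is the card's median barrier, and 27.7 kcal/mol to 30.5 kcal/mol holds eight of ten of its barriers. On its own members, one left out at a time, the card's estimate errs by 0.9 kcal/mol on the mean and stays within two kcal/mol for 85% of them. For this reaction the estimate, the median of the other members, is 29.3 kcal/mol. The barrier that the calculation finds for this reaction is 30.1 kcal/mol. Held against the range that eight in ten of the card's barriers fill, this barrier lies inside it. The estimate came out 0.8 kcal/mol too low, a miss about as large as the card's mean error of 0.9 kcal/mol. At the saddle point, the card has Si9-O6 between 1.81 Å and 1.89 Å in eight of ten reactions and estimates 1.84 Å; calculated: 1.83 Å; the card has Si9-C7 between 2.04 Å and 2.09 Å in eight of ten reactions and estimates 2.06 Å; calculated: 2.07 Å.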